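Bonds to make and break in `[H]/[N:4]=[CH:9]/OC[C:2](O)([OH:5])[C:8](=O)O>>O=[C:8](O)[CH:9](OC[C:2](O)=[O:5])[NH2:4]`: C9-C8 and N4-H5 form, C8-C2 and O5-H5 break. Steps of two public data sets, computed anew, with the same pattern of forming, breaking and order-changing bonds between the same elements make up its class.

Note to self, reading the reactant along its chain. N4 carries one hydrogen and a double bond to C9. C9 carries its own hydrogen and an ether oxygen, and that oxygen leads through a methylene carbon to C2. C2 has four single bonds: to the methylene carbon, to a hydroxyl oxygen with no label, to O5 and to C8. O5 belongs to a second hydroxyl group on C2, and H5 is its hydrogen. C8 is the carbon of a carboxyl group, and its two oxygens carry no label. The drawn molecule holds no ring. The ether oxygen and the methylene carbon are bystanders: none of their bonds change.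

One molecule goes in and one comes out, with the same atoms, so the step is an isomerisation. Two things have to be kept track of at once. The carboxyl group built on C8 passes from C2 to C9, and H5 passes from O5 to N4. C9-N4 drops to a single bond, and C2-O5 rises to a double bond. At the saddle point the reacting atoms C9, C8, C2, O5, H5 and N4 form a ring of six atoms.

New in the product `[NH2:4][CH:9](OC[C:2](=[O:5])O)[C:8](=O)O`: C9 bears the carboxyl group of C8 and an amino group built on N4, beside its hydrogen and the ether oxygen, and C2 is the carbon of a second carboxyl group, with O5 as its carbonyl oxygen.

The geometries come from B3LYP-D3(BJ)/def2-SVP; the barriers, electronic energies in the gas phase, count from the minimum at the reactant end of the path. Between M06-2X/def2-TZVP and ωB97M-V/def2-TZVP this step's barrier moves by -1.3 kcal/mol: from 53.5 kcal/mol to 52.2 kcal/mol. Eight of ten of the 31 steps of its class computed alike show a move between -1.3 kcal/mol and +0.8 kcal/mol, with a median of -0.4 kcal/mol: this step lies at the lower edge of that span. A small median move, -0.4 kcal/mol: what counts on a next step of this class computed alike is the allowance, 1.2 kcal/mol around the barrier at M06-2X/def2-TZVP with the median added: it held in eight of ten or more of these steps. For this step the sum is 53.1 kcal/mol and the barrier at ωB97M-V/def2-TZVP 52.2 kcal/mol: 0.9 kcal/mol apart, within the allowance; without the median added the miss is 1.3 kcal/mol; this step is itself among the 31 steps counted.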